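In `C[N:5]=[N+:6]=[N-:3]` a methyl group sits on N5. N6 stands in the middle of the three nitrogens and carries the formal positive charge, while N3 at the open end carries the formal negative charge and bears no substituent.

The second partner, `CC(C)O[C:9]1=[CH:8]CCC1`, holds its double bond inside a five-membered carbon ring. C9 carries the oxygen of the isopropoxy group and no hydrogen. C8, its neighbour across the double bond, carries one hydrogen, and each of the two is also joined to a methylene group of the ring.

The reaction as drawn is `C[N:5]=[N+:6]=[N-:3].CC(C)O[C:9]1=[CH:8]CCC1>>CC(C)O[C@@:9]12CCC[C@@H:8]1[N:5](C)[N:6]=[N:3]2`.

As drawn, from left to right, this step is a 1,3-dipolar cycloaddition of an azide to an alkene.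

Two bonds form, N5-C8 and N3-C9. C8-C9 drops to a single bond. N5-N6 drops to a single bond. The product holds a new five-membered ring of three nitrogens and two carbons, fused to the carbon ring. In that new ring N6 stands between N5 and N3, the methyl group stays on N5, and the isopropoxy group stays on C9.

The path now runs from the reactant end to the product end, with N5, C8, N3 and C9 as the atoms to watch. Here the level is B3LYP-D3(BJ)/def2-SVP in the gas phase, energies are told in electronic energy and a barrier is measured from the complex of the two partners, save where something else is named. Likewise, by bond order is meant the Wiberg bond order in the IAO basis. The path runs in one stage.

How far apart are N5 and C8, and N3 and C9, at a point on the way up? The point at 23% of the stretch of the path in which the bonds change has an electronic energy at B3LYP-D3(BJ)/def2-SVP in the gas phase of 20.2 kcal/mol above the complex of the two partners, with 2.31 Å for N5-C8 (bond order 0.17), 2.38 Å for N3-C9 (0.16).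

Where does the transition state lie? The transition state lies at 38% of the stretch of the path in which the bonds change.

How high does it stand? The calculation gives a barrier of 22.0 kcal/mol at B3LYP-D3(BJ)/def2-SVP in the gas phase, in electronic energy, above the complex of the two partners. Right beside it stands a barrier of 26.6 kcal/mol at ωB97M-V/def2-TZVP//B3LYP-D3(BJ)/def2-SVP in the gas phase, in electronic energy, above the complex of the two partners.

Is this transition state early or late? Early or late is judged here by the bond orders: on average the two forming bonds have come 32% of their way at the transition state (early under 40%, late over 60%), which makes it early; the place on the way, in per cent of the stretch, is a second measure.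

Which of the two new bonds has come further at the transition state? At the transition state, N5-C8 and N3-C9 are about equally far along.

Do N5-C8 and N3-C9 change together or one after the other? Along the path N5-C8 and N3-C9 change together. In figures, N5-C8 reaches half of its change at 51% of the stretch of the path in which the bonds change, and N3-C9 reaches half of its change at 52% of that stretch.

How long are N5-C8 and N3-C9 on the way down from the transition state? The point at 99% of the stretch of the path in which the bonds change has an electronic energy at B3LYP-D3(BJ)/def2-SVP in the gas phase of 15.3 kcal/mol below the complex of the two partners, with 1.56 Å for N5-C8 (bond order 0.92), 1.59 Å for N3-C9 (0.89).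

From the point at 99% of that stretch the energy has 9.2 kcal/mol yet to fall to the minimum at the product end of the path. The calculation finds a -24.5 kcal/mol reaction energy at B3LYP-D3(BJ)/def2-SVP in the gas phase, in electronic energy, between the minima at the two ends of the path.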